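How far does the barrier of this step differ from one level of theory to another?

Let us begin with the drawing, because everything else hangs on it: `Cl[C:8][CH2:4]c1ccncc1>>Cl/[CH:8]=[CH:4]/c1ccncc1`. On the left, C8 has two bonds only, one to chlorine and one to C4. C4 carries two hydrogens, one of them H4, and a six-membered ring with one nitrogen, joined through the ring carbon opposite that nitrogen. On the right, C8 carries chlorine and the former H4, and C4 carries the ring and its remaining hydrogen. Read the change off the two sides: H4-C4 breaks, H4-C8 forms, and C4-C8 rises to a double bond.

As drawn, from left to right, this step is a 1,2-shift of hydrogen in a singlet carbene.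

Now to your question. The saddle point and the minima on both sides were optimised at B3LYP-D3(BJ)/def2-SVP. Every other level is a single point on those geometries: the atoms stay where they are, and the energy is evaluated anew. Two things are open. What barrier does each level give? And how does each value stand against the one from the geometry's own level?

The setting, unless another is named: electronic energy, B3LYP-D3(BJ)/def2-SVP, the gas phase, with a barrier measured from the reactant at its lowest located minimum. Our reference for the step is a 9.6 kcal/mol barrier above the reactant at its lowest located minimum, in electronic energy at B3LYP-D3(BJ)/def2-SVP in the gas phase. The next entry is a 9.3 kcal/mol barrier above the reactant at its lowest located minimum, in electronic energy at B3LYP/6-31G(d)//B3LYP-D3(BJ)/def2-SVP in the gas phase. Beside it stands an 8.3 kcal/mol barrier above the reactant at its lowest located minimum, in electronic energy at B3LYP/def2-SVP//B3LYP-D3(BJ)/def2-SVP in the gas phase. A further single point yields a 10.1 kcal/mol barrier above the reactant at its lowest located minimum, in electronic energy at B3LYP-D3(BJ)/def2-TZVP//B3LYP-D3(BJ)/def2-SVP in the gas phase. Another level brings a 7.9 kcal/mol barrier above the reactant at its lowest located minimum, in electronic energy at M06-2X/6-311+G(d,p)//B3LYP-D3(BJ)/def2-SVP in the gas phase. The list closes with a 9.1 kcal/mol barrier above the reactant at its lowest located minimum, in electronic energy at ωB97X-D/def2-SVP//B3LYP-D3(BJ)/def2-SVP in the gas phase.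

Now look at the far end of the path, the product `Cl/C=C/c1ccncc1`, and take the levels in the same sequence. The reference entry is a -64.2 kcal/mol reaction energy between the reactant and the product, each at its lowest located minimum, in electronic energy at B3LYP-D3(BJ)/def2-SVP in the gas phase. Next comes a -65.2 kcal/mol reaction energy between the reactant and the product, each at its lowest located minimum, in electronic energy at B3LYP/6-31G(d)//B3LYP-D3(BJ)/def2-SVP in the gas phase. The following entry is a -65.1 kcal/mol reaction energy between the reactant and the product, each at its lowest located minimum, in electronic energy at B3LYP/def2-SVP//B3LYP-D3(BJ)/def2-SVP in the gas phase. After that stands a -62.6 kcal/mol reaction energy between the reactant and the product, each at its lowest located minimum, in electronic energy at B3LYP-D3(BJ)/def2-TZVP//B3LYP-D3(BJ)/def2-SVP in the gas phase. Then there is a -62.8 kcal/mol reaction energy between the reactant and the product, each at its lowest located minimum, in electronic energy at M06-2X/6-311+G(d,p)//B3LYP-D3(BJ)/def2-SVP in the gas phase. The last entry is a -63.5 kcal/mol reaction energy between the reactant and the product, each at its lowest located minimum, in electronic energy at ωB97X-D/def2-SVP//B3LYP-D3(BJ)/def2-SVP in the gas phase.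

That leaves your second question, again in the same sequence. For the first single point, with B3LYP-D3(BJ)/def2-SVP as the reference, B3LYP/6-31G(d)//B3LYP-D3(BJ)/def2-SVP moves the barrier, counted from the reactant at its lowest located minimum, by no more than 0.3 kcal/mol, in electronic energy in the gas phase: the two values count as about the same. For the second, with B3LYP-D3(BJ)/def2-SVP as the reference, B3LYP/def2-SVP//B3LYP-D3(BJ)/def2-SVP gives a barrier, counted from the reactant at its lowest located minimum, that is 1.3 kcal/mol lower, in electronic energy in the gas phase. In the third case, with B3LYP-D3(BJ)/def2-SVP as the reference, B3LYP-D3(BJ)/def2-TZVP//B3LYP-D3(BJ)/def2-SVP moves the barrier, counted from the reactant at its lowest located minimum, by no more than 0.5 kcal/mol, in electronic energy in the gas phase: the two values count as about the same. In the fourth, with B3LYP-D3(BJ)/def2-SVP as the reference, M06-2X/6-311+G(d,p)//B3LYP-D3(BJ)/def2-SVP gives a barrier, counted from the reactant at its lowest located minimum, that is 1.7 kcal/mol lower, in electronic energy in the gas phase. And in the fifth, with B3LYP-D3(BJ)/def2-SVP as the reference, ωB97X-D/def2-SVP//B3LYP-D3(BJ)/def2-SVP moves the barrier, counted from the reactant at its lowest located minimum, by no more than 0.5 kcal/mol, in electronic energy in the gas phase: the two values count as about the same.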